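What exactly changes between the two sides of this step, atom by atom?

Start with what sits at the reacting atoms in the drawing: `C/[N:1]=[CH:9]/[C:8](F)=[CH:6]\[O:4][SiH:2](C)C>>C[N:1](/[CH:9]=[C:8](/F)[CH:6]=[O:4])[SiH:2](C)C`. On the left, N1 carries a methyl group and is doubly bonded to C9, which bears one hydrogen. C9 is joined by a single bond to C8, and C8 carries a fluorine atom. C8 is doubly bonded to C6, which bears one hydrogen and is joined to O4. O4 holds Si2, and Si2 carries one hydrogen and two methyl groups. The left-hand molecule is an imine at one end and a silyl enol ether at the other.

The step drawn here, read from left to right, is a 1,5-shift of a silyl group from oxygen to nitrogen.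

On the right-hand side the new bond is N1-Si2, and the bond that is gone is O4-Si2. N1 has three single bonds, to its methyl group, to C9 and to Si2, while O4 has C6 as its one neighbour. N1-C9 drops to a single bond, and C9-C8 rises to a double bond. C8-C6 drops to a single bond, and C6-O4 rises to a double bond. The right-hand molecule is an aldehyde, with C6 as its carbonyl carbon, and an enamine, with the silyl group on its nitrogen.

The energies are electronic, in the gas phase; one set of geometries, optimised at B3LYP-D3(BJ)/def2-SVP, serves both levels; by reaction energy is meant the difference between the reactant and the product, each at its lowest located minimum. This step's reaction energy reads -0.2 kcal/mol at B3LYP-D3(BJ)/def2-SVP and 1.5 kcal/mol at B3LYP-D3(BJ)/def2-TZVP, a shift of +1.7 kcal/mol; the two levels give the reaction energy opposite signs. For this class (38 counted steps), shifts run from +1.1 kcal/mol to +2.2 kcal/mol in eight cases of ten, with a median of +1.5 kcal/mol; this step is among those counted and lies inside that span. As to a further step of the class, its reaction energy at B3LYP-D3(BJ)/def2-SVP plus 1.5 kcal/mol stands for the one at B3LYP-D3(BJ)/def2-TZVP, with a margin of 0.7 kcal/mol (how far that span reaches from its median); it is the shift's spread that the margin measures: how near either level comes to the true value is another matter. Worked on this step, -0.2 kcal/mol plus 1.5 kcal/mol makes 1.3 kcal/mol; the calculation at B3LYP-D3(BJ)/def2-TZVP has 1.5 kcal/mol; the difference, 0.2 kcal/mol, is inside the margin; without the median shift the two values lie 1.7 kcal/mol apart.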